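The forecaster saw the drawn structures and the bonds that change, and it saw no number of the calculation. The reaction as drawn is `C[Si](C)(C)O/[CH:5]=[CH:3]/[CH:2]=[CH2:8].FC(F)[CH:9]=[O:4]>>C[Si](C)(C)O[C@@H:5]1[CH:3]=[CH:2][CH2:8][O:4][C@H:9]1C(F)F`. As drawn, from left to right, this step is a hetero-Diels-Alder reaction of a diene with a heterodienophile. Partner A is `[CH2:8]=[CH:2]/[CH:3]=[CH:5]/O[Si](C)(C)C`, which bears C2, C3, C5 and C8, and partner B is `[O:4]=[CH:9]C(F)F`, which bears O4 and C9.

What can be read off the drawing? C5 is the diene end that carries the oxygen of the silyl ether, and C8 is the methylene end at the other end of the chain. C9 is the carbonyl carbon, and it bears the difluoromethyl group. C5-C9 forms and C8-O4 forms. C9-O4 drops to a single bond, as do C5-C3 and C2-C8, while C3-C2 rises to a double bond. The product holds a ring of six atoms, with one oxygen among them.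

What would these structures lead one to think? The forecaster mistakenly reasoned that the silyl ether oxygen would raise the electron density at C5 and make it the nucleophilic end of the diene, when in fact such a donor makes the far carbon, C8, the nucleophilic end. It reasoned that the difluoromethyl group would make C9 a good electrophile. The forecaster expected this pairing to make the new bonds form very unevenly, with the carbon-carbon bond developing ahead of the carbon-oxygen bond. The forecaster pictured the geometry as a nucleophilic attack on the carbonyl carbon, with the ring closure lagging behind. On the same mistaken premise, it took the two ends to be matched and reasoned that this would ease the climb. At the transition state C5-C9 should be short against C8-O4, which should still be a weak, long contact. The forecaster concluded that the transition state would be early because one bond would be so undeveloped and the other would still be long against its final length.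

How high is the climb? The setting, unless another is named: enthalpy, ωB97M-V/def2-TZVP//B3LYP-D3(BJ)/def2-SVP, the gas phase, with a barrier measured from the separated molecules. One figure from the calculation is a barrier that comes to 15.4 kcal/mol above the separated molecules, in electronic energy at B3LYP-D3(BJ)/def2-SVP in the gas phase. Next comes a barrier that comes to 24.7 kcal/mol above the separated molecules, in enthalpy at ωB97M-V/def2-TZVP//B3LYP-D3(BJ)/def2-SVP in the gas phase. The blind forecast of 15.0 kcal/mol for the barrier in enthalpy above the separated molecules at ωB97M-V/def2-TZVP//B3LYP-D3(BJ)/def2-SVP in the gas phase lies 9.7 kcal/mol under the calculated value.

Where does the step end? The path closes with a -26.5 kcal/mol reaction energy between the separate, relaxed molecules of the two sides, in enthalpy at ωB97M-V/def2-TZVP//B3LYP-D3(BJ)/def2-SVP in the gas phase.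

What goes into the climb? Both partners change shape on the way up, and the electronic distortion energy of partner B at B3LYP-D3(BJ)/def2-SVP in the gas phase, 16.5 kcal/mol, is smaller than that of partner A, 26.2 kcal/mol. Set against this stands an electronic interaction energy of -27.2 kcal/mol between the two distorted partners at the transition state at B3LYP-D3(BJ)/def2-SVP in the gas phase. Which pair of orbitals faces the narrower gap? The gap from the HOMO of partner A to the LUMO of partner B at B3LYP-D3(BJ)/def2-SVP, 3.8 eV, is smaller than the gap from the HOMO of partner B to the LUMO of partner A at B3LYP-D3(BJ)/def2-SVP, 7.4 eV.

How long are the forming bonds? The saddle point of the path is exo, and its reacting atoms form a ring of six atoms. The optimised structure has a C5-C9 distance of 2.11 Å at the transition state. The forecast of 2.05 Å for C5-C9 is 0.06 Å shorter than the calculated value and counts as a hit. The other forming bond shows a C8-O4 distance of 1.97 Å. The forecast of 2.65 Å for C8-O4 is 0.68 Å longer than the calculated value. The product has a C5-C9 distance of 1.54 Å at the product end of the path and a C8-O4 distance of 1.41 Å.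

How far have the bonds come at the saddle point? By bond order is meant the Wiberg bond order in the IAO basis, by charge the IAO charge, at B3LYP-D3(BJ)/def2-SVP. The two new bonds stand at a C5-C9 bond order of 0.42 at the transition state and a C8-O4 bond order of 0.40. Within the diene chain the calculation has a C5-C3 bond order of 1.34, a C3-C2 bond order of 1.44 and a C2-C8 bond order of 1.44. The carbonyl shows a C9-O4 bond order of 1.42. C5-C9 has covered 43% of the way to its product bond order, and C8-O4 has covered 40% of the way to its product bond order. Over the pair, the two forming bonds have made 42% of their change in bond order on average. The structure carries a synchronicity of 0.97 at the transition state. The path has a single stage, and along the path C5-C9 and C8-O4 change together. The new bonds thus form more evenly than the forecaster expected.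

That leaves the look of the saddle point. The blind forecast that the transition state would be early does not hold: this is a central transition state.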